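`CC[C:1](C)=[N+:9]=[N-:7].COC(=O)[CH:5]=[CH2:4]`

An ethyl group and a methyl group sit on C1, the carbon of the diazo unit in `CC[C:1](C)=[N+:9]=[N-:7]`, and a methyl ester group sits on C5 of the alkene `COC(=O)[CH:5]=[CH2:4]`, whose other alkene carbon, C4, is a methylene end. The product as drawn is `CC[C@@:1]1(C)[N:9]=[N:7][CH2:4][C@@H:5]1C(=O)OC`. The step drawn here, read from left to right, is a 1,3-dipolar cycloaddition of a diazo compound to an alkene. The diazo compound holds a chain of three atoms, C1, N9 and N7, with a formal positive charge on N9 and a formal negative charge on N7. Its partner, methyl acrylate, is a neutral molecule whose reacting unit is the carbon-carbon double bond C5-C4. The product side holds one neutral molecule, built around a five-membered ring that runs through C1, N9, N7, C4 and C5. Two bonds are new in it. C1-C5 forms between the carbon bearing the ethyl and methyl groups and the alkene carbon bearing the ester group. N7-C4 forms between the end nitrogen of the diazo unit and the methylene end of the alkene. C1-N9 drops to a single bond, and C5-C4 drops to a single bond. C1 carries no hydrogen and becomes a quaternary ring carbon, and C4 becomes a ring methylene. C1 and C5 are both stereocentres in the product, and the drawing fixes the configuration at each. In this class two molecules become one; a reaction energy here is the product side's energy less the reactant side's, taken between the separate, relaxed molecules of the two sides; everything here is at B3LYP-D3(BJ)/def2-SVP in the gas phase, the geometries and harmonic frequencies too; each species counts as an ideal gas at 1 atm, 298.15 K. For this step the calculation gives a reaction energy of -36.8 kcal/mol in electronic energy and of -17.8 kcal/mol in free energy: its correction is +19.0 kcal/mol. +15.7 kcal/mol is the entropy term by itself: two freely moving molecules have become one, which trades translation and rotation for vibration; zero-point energy and thermal enthalpy make up the other +3.3 kcal/mol of the correction. Leaving the class aside and counting all 22,021 computed steps in which two molecules become one, none larger than 28 non-hydrogen atoms, +18.1 kcal/mol is the median correction, and from +16.1 kcal/mol to +19.7 kcal/mol lie four in five; a step of an unknown class can go by this: add 18.1 kcal/mol to its electronic reaction energy, give or take 2.0 kcal/mol. That count is mostly of cycloadditions, though, and a whole class of any kind can lie outside its margin, often at about 15 kcal/mol. +18.4 kcal/mol is the median correction of 719 counted steps of this one class; four in five of them lie from +17.2 kcal/mol to +19.5 kcal/mol; the step told here stands inside that range. On a further step of the class the estimate of the reaction energy in free energy is its electronic reaction energy plus 18.4 kcal/mol, give or take 1.2 kcal/mol (how far that range reaches from its median); neither margin says how accurate a reaction energy is at this level: each measures the spread of the correction. Here the rule by the count of molecules yields -18.7 kcal/mol and the calculation -17.8 kcal/mol: a gap of 0.9 kcal/mol, inside that rule's margin of 2.0 kcal/mol. The class's rule on this step: -36.8 kcal/mol plus 18.4 kcal/mol gives -18.4 kcal/mol, 0.6 kcal/mol from the computed -17.8 kcal/mol, inside the class's margin of 1.2 kcal/mol; the nearer estimate is the class's.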